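A: Start from the drawing. The reactant is `C[O:7][CH2:5][C:6](C)(C)[NH:3]C`, and the product is `C[O:7][C:6](C)(C)[CH2:5][NH:3]C`. C5 is a methylene carbon and carries the methoxy oxygen O7. Its neighbour C6 bears two methyl groups and the methylamino nitrogen N3.

B: And in the product the two heteroatoms have changed places?

A: Yes. C5-N3 forms and C6-O7 forms, while C5-O7 breaks and C6-N3 breaks. The carbon-carbon link between C5 and C6 is drawn the same on both sides. The reacting atoms form a ring of four atoms at the transition state.

B: Two bonds made and two bonds broken in a single step. What can we lean on if nothing has yet been done for this molecule itself?

A: A group of related rearrangements. The class is defined by the bonds that form and break (C5-N3 and C6-O7 form, and C5-O7 and C6-N3 break), by one reactant molecule and by the RGD1 data set, computed anew at B3LYP-D3(BJ)/def2-SVP; nothing else is shared by rule. The numbers of the class are counted over the 52 reactions of this class from the RGD1 data set that we have computed anew, each with a path of our own that joins its two ends.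

B: Geometry, then, and energies afterwards. What do those saddle points look like at the two bonds to nitrogen?

A: Among them the calculations find a median C5-N3 length of 1.69 Å at the transition states of the class and a median C6-N3 length of 1.68 Å. For the new bond to oxygen there is a median C6-O7 length of 2.27 Å.

B: How do those numbers transfer to our case? Take nitrogen to begin with.

A: For the new bond, the class card's estimate of 1.69 Å for C5-N3 at the transition state, made without this reaction, came out 0.12 Å too long. For the old one, the class card's estimate of 1.68 Å for C6-N3 at the transition state, made without this reaction, came out exactly right.

B: And the two contacts of the oxygen?

A: On the side of C6, the class card's estimate of 2.27 Å for C6-O7 at the transition state, made without this reaction, came out 0.13 Å too short. On the side of C5, the class card's estimate of 2.32 Å for C5-O7 at the transition state, made without this reaction, came out exactly right.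

B: Give me the optimised saddle point of this reaction in one line.

A: It has C5-N3 at 1.57 Å and C6-O7 at 2.40 Å and C5-O7 at 2.32 Å and C6-N3 at 1.68 Å at the transition state. Of the two oxygen distances, C5-O7 at the transition state, 2.32 Å, is shorter than C6-O7, 2.40 Å.

B: Lengths alone do not tell how far a bond has changed. What measure do you use?

A: A convention is needed: by bond order is meant the Wiberg bond order in the IAO basis, at B3LYP-D3(BJ)/def2-SVP. At nitrogen, C5-N3 is further along than C6-N3 at the transition state. At C6, at the transition state, C6-N3 is further along than C6-O7.

B: Where on the path does the saddle point lie?

A: By the calculation, the saddle point is central.

B: Now the energies. State your convention.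

A: Here it is: unless something else is named, an energy here is an electronic energy at ωB97M-V/def2-TZVP on geometries from B3LYP-D3(BJ)/def2-SVP in the gas phase, and a barrier is counted from the minimum at the reactant end of the path. The anchor is a median barrier of the class of 80.5 kcal/mol in electronic energy above the minimum at the reactant end of the path. Toward the bottom of the spread stands a 10th-percentile barrier of the class of 74.3 kcal/mol.

B: What does that give for our amino ether, and how good is such a number?

A: As for the barrier, the class card's estimate of 80.6 kcal/mol for the barrier in electronic energy above the minimum at the reactant end of the path at ωB97M-V/def2-TZVP//B3LYP-D3(BJ)/def2-SVP in the gas phase, made without this reaction, came out 2.3 kcal/mol too high. The test of the card on its own reactions yields a mean absolute error of 4.8 kcal/mol for the card's own estimate of the barrier in electronic energy (the median of the other members), each member left out in turn.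

B: What about the energy between the two ends?

A: The related rearrangements show a median reaction energy of the class of 0.1 kcal/mol in electronic energy. For this reaction the two minima give a reaction energy of 0.6 kcal/mol in electronic energy between the minima at the two ends of the path at ωB97M-V/def2-TZVP//B3LYP-D3(BJ)/def2-SVP in the gas phase.

B: And the climb itself, for this molecule?

A: The path of this reaction has a barrier of 78.3 kcal/mol in electronic energy above the minimum at the reactant end of the path at ωB97M-V/def2-TZVP//B3LYP-D3(BJ)/def2-SVP in the gas phase.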